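Let us start with what is drawn. Our reactant is `C[O:6][CH:8](N)[CH:7](C)[C:1]#N`. C8 carries three things that matter: the methoxy oxygen O6, an amino group, and the neighbouring carbon C7. C7 in turn carries a methyl group and the cyano carbon C1. O6, C8, C7 and C1 make a chain of four atoms, and joining its two ends gives a ring of four atoms. The products are `C/[CH:7]=[CH:8]\N` and `C[O:6][C:1]#N`. We can read the bookkeeping straight off them. O6-C1 forms. C7-C1 breaks. C8-O6 breaks. C8-C7 rises to a double bond. The methoxy group moves from C8 to the cyano carbon, and the chain between them is cut.

What would one expect from the drawings alone? The forecaster reasoned that a synchronous four-centre exchange should be unfavourable, so the bond changes should be staggered. It thought that the lone pair of the amino group could push the methoxy group off C8. The freed oxygen would then add to the cyano carbon. The forecaster argued that the carbon-carbon bond to the cyano group should let go only once the oxygen is bonding there, so that the carbon-oxygen cleavage at C8 would come before that carbon-carbon cleavage. It reasoned that separating charge without a surrounding medium should be costly, and that the barrier should nevertheless stay below that of a synchronous exchange. The forecaster pictured a transition state roughly midway, and it expected the path to run in two stages through that one transition state.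

Now we walk the path. Two conventions go on the board before anything else: the level is B3LYP-D3(BJ)/def2-SVP in the gas phase and the energies are given in electronic energy, unless something else is named; a barrier is counted from the minimum at the reactant end of the path. Also, the bond orders are of Wiberg's kind, in the IAO basis.

We look at the start of the stretch and ask where O6 stands relative to C1 and to C8. The calculation gives that at 2% of the stretch of the path in which the bonds change the electronic energy at B3LYP-D3(BJ)/def2-SVP in the gas phase is 23.9 kcal/mol above the minimum at the reactant end of the path, with O6-C1 at 2.20 Å (bond order 0.07), C7-C1 at 1.47 Å (1.02), C8-O6 at 1.52 Å (0.83).

Next we go to the middle of the stretch and look at the same three bonds again, with an eye on what the oxygen is attached to there. The calculation gives that at 50% of that stretch the energy is 56.0 kcal/mol, with O6-C1 at 1.50 Å (bond order 0.75), C7-C1 at 1.60 Å (0.78), C8-O6 at 2.18 Å (0.19).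

Where on this stretch is the top? According to the calculation, the transition state lies at 45% of the stretch of the path in which the bonds change. On the position: the blind forecast that the transition state would be central holds: judged by how far the bond changes have come, the transition state is central.

Which of the two breaking bonds goes when? For the carbon-oxygen bond at C8, C8-O6 reaches half of its change at 32% of the stretch of the path in which the bonds change. For the carbon-carbon bond to the cyano group, C7-C1 reaches half of its change at 72% of that stretch. On the sequence: the blind forecast that C8-O6 would change before C7-C1 along the path holds: along the path C8-O6 changes before C7-C1. For the new bond and the carbon-carbon bond, along the path C7-C1 lags behind O6-C1.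

What is the shape of the path as a whole? On the shape: the blind forecast that the path would run in two stages does not hold: the path has a single stage.

How high is the top? The calculation gives a barrier of 56.7 kcal/mol in electronic energy above the minimum at the reactant end of the path at B3LYP-D3(BJ)/def2-SVP in the gas phase. Beside it, on the same geometries, stands a barrier of 63.1 kcal/mol in electronic energy above the minimum at the reactant end of the path at ωB97M-V/def2-TZVP//B3LYP-D3(BJ)/def2-SVP in the gas phase. On the height: the blind forecast of 46.0 kcal/mol for the barrier in electronic energy above the minimum at the reactant end of the path at B3LYP-D3(BJ)/def2-SVP in the gas phase came out 10.7 kcal/mol too low.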